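The forecaster thought first of an internal redox exchange in `C=C(O[C:2](C)=[O:3])[CH:8](C)[OH:5]`. It pictured H8 leaving C8 as a hydride while the hydroxyl hydrogen H5 would cross between the two oxygen atoms.

What do the drawn structures demand? The labelled reaction is `C=C(O[C:2](C)=[O:3])[CH:8](C)[OH:5]>>C=C(O[CH:2](C)[OH:3])[C:8](C)=[O:5]`. C8-H8 breaks and C2-H8 forms, which carries one hydrogen from the alcohol carbon to the carbonyl carbon of the ester group. O5-H5 breaks and O3-H5 forms, which carries the other hydrogen from the hydroxyl oxygen to the carbonyl oxygen. On paper C8-O5 rises to a double bond and C2-O3 drops to a single bond. The product is `C=C(OC(C)O)C(C)=O`.

How high should the barrier be? The forecaster reasoned that the hydride would have to travel through a tight ring with a bent arrangement at the moving hydrogen. It thought the ester carbon a weak acceptor for a hydride, since the neighbouring ether oxygen should deactivate the carbonyl group. The forecaster assumed that no catalyst would help either hydrogen across. It expected the product to lie above the reactant in energy, and it expected a high barrier from all of this.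

What should the transition state look like? The forecaster argued that a step that costs energy should have a saddle point like its product. It expected the hydride to be past the midpoint of its journey, with the bond at C8 stretched accordingly. The forecaster thought that proton transfers between oxygen atoms would run ahead of the reorganisation of the heavier atoms, so that H5 should be almost bonded to O3.

Now the calculation, beginning with geometry. The reacting atoms form a ring of six atoms at the saddle point, and the path runs in one stage. The hydride bond starts with C8-H8 measuring 1.11 Å at the reactant end of the path, and the optimised saddle point has C8-H8 measuring 1.49 Å at the transition state. On this length, the forecast of 1.38 Å for C8-H8 was 0.11 Å too short, which counts as a hit.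

Where is the proton? The bond it is heading for ends as O3-H5 measuring 0.98 Å at the product end of the path, and the saddle point shows O3-H5 measuring 1.32 Å at the transition state. The forecast of 1.15 Å for O3-H5 was 0.17 Å too short. The bond to the oxygen that H5 is leaving appears as O5-H5 measuring 1.12 Å.

What does the climb cost? A word on conventions: unless something else is named, an energy here is an electronic energy at ωB97M-V/def2-TZVP on geometries from B3LYP-D3(BJ)/def2-SVP in the gas phase, and a barrier is counted from the minimum at the reactant end of the path. The computed result is a barrier of 50.8 kcal/mol in electronic energy above the minimum at the reactant end of the path at ωB97M-V/def2-TZVP//B3LYP-D3(BJ)/def2-SVP in the gas phase. As to this height, the blind forecast of 40.0 kcal/mol for the barrier in electronic energy above the minimum at the reactant end of the path at ωB97M-V/def2-TZVP//B3LYP-D3(BJ)/def2-SVP in the gas phase was 10.8 kcal/mol too low. The two ends of the path are separated by a reaction energy of 9.0 kcal/mol in electronic energy between the minima at the two ends of the path at ωB97M-V/def2-TZVP//B3LYP-D3(BJ)/def2-SVP in the gas phase.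

How far have the four bonds come at the top? Here bond orders are Wiberg bond orders in the IAO basis and charges are IAO charges, at B3LYP-D3(BJ)/def2-SVP. For the hydride pair, C8-H8 stands at 60% of its change in bond order at the transition state, and C2-H8 stands at 56% of its change in bond order. For the proton pair, O5-H5 stands at 38% of its change in bond order, and O3-H5 stands at 37% of its change in bond order. In the calculation, on average the four forming and breaking bonds stand at 48% of their change in bond order. Concerning the position of the saddle point along the path, the blind forecast that the transition state would be late does not hold: the saddle point is central.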